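`CC(C)(C)[C:8]#[N+:3][N-:1]C.C[Se][CH:2]=[CH2:6]`

A forecaster looking at these structures would think at once of the selenium on the alkene carbon C2. What is drawn is this: `CC(C)(C)[C:8]#[N+:3][N-:1]C.C[Se][CH:2]=[CH2:6]>>C[Se][C@@H:2]1[N:1](C)[N:3]=[C:8](C(C)(C)C)[CH2:6]1`. The step drawn here, read from left to right, is a 1,3-dipolar cycloaddition of a nitrile imine to an alkene. Partner A is `C[N-:1][N+:3]#[C:8]C(C)(C)C`, which bears N1, N3 and C8, and partner B is `[CH2:6]=[CH:2][Se]C`, which bears C2 and C6.

Before any energy is asked for, the drawing itself has to be read. The methyl group stands on N1 and the tert-butyl group on C8, while C2 carries the methylselanyl group and C6 is a bare methylene end. Two bonds form, C8-C6 and N1-C2, and a five-membered ring closes that holds C2, N1, N3, C8 and C6. C6-C2 drops to a single bond, and C8-N3 drops from a triple to a double bond.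

What could be said from this alone? The selenium should make the alkene electron rich and polarizable, and it should stabilise positive charge at C2. The forecaster reasoned that C2 could therefore tolerate incomplete bonding. It expected the nucleophilic dipole carbon C8 to drive C8-C6 ahead of N1-C2. The carbon-carbon contact should be the shorter of the two at the saddle point. The forecaster judged the closure facile in electronic energy. It reasoned that two molecules joining into one would lose translational and rotational entropy, and that the free-energy barrier should carry that loss. The forecaster thought the ring closure exergonic, and it expected an early transition state that would resemble the separated molecules. It pictured both forming bonds still well beyond their final lengths.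

Each of these claims now needs its number. Does one saddle point connect the two sides? The path runs in one stage, and the saddle point has a single imaginary frequency of 297i cm-1. Which of the new contacts carries that motion? C8-C6 makes up 62% of the stretching of the two forming bonds in the imaginary mode, and N1-C2 makes up 38% of the stretching of the two forming bonds in the imaginary mode.

Any talk of distance needs a yardstick, and the finished ring supplies it. The ring has a C8-C6 distance of 1.52 Å at the product end of the path and an N1-C2 distance of 1.46 Å. How far apart do the same atoms stand at the saddle point? The calculation finds a C8-C6 distance of 2.33 Å at the transition state. The forecast of 2.20 Å for C8-C6 was 0.13 Å too short, which counts as a hit. For the nitrogen-carbon contact the optimised structure has an N1-C2 distance of 2.48 Å. The forecast of 2.55 Å for N1-C2 was 0.07 Å too long, which counts as a hit.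

How much bonding do those distances carry? Charges are IAO charges and bond orders are Wiberg bond orders in the IAO basis, at B3LYP-D3(BJ)/def2-SVP. The two new contacts stand at C8-C6 with a bond order of 0.25 at the transition state and N1-C2 with a bond order of 0.20. And what of the bonds already in place on the two partners? The saddle point has C8-N3 with a bond order of 2.09, C6-C2 with a bond order of 1.70 and N1-N3 with a bond order of 1.43. A bond order means little until it is set against the whole way from one end of the path to the other. C8-C6 stands at 25% of its change in bond order, and N1-C2 stands at 20% of its change in bond order. On average the two forming bonds stand at 22% of their change in bond order. The blind forecast that the transition state would be early holds: the transition state is early.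

The energies remain, and they need a stated footing. The level is ωB97M-V/def2-TZVP//B3LYP-D3(BJ)/def2-SVP in the gas phase, the energies are given in free energy (harmonic, 1 atm) and a barrier is counted from the separated molecules, unless something else is named. Which pair of frontier orbitals stands closer? The gap from the HOMO of partner B to the LUMO of partner A at B3LYP-D3(BJ)/def2-SVP, 5.4 eV, is smaller than the gap from the HOMO of partner A to the LUMO of partner B at B3LYP-D3(BJ)/def2-SVP, 5.9 eV. What does it cost to bend the two molecules into the saddle-point shape? The electronic distortion energy of partner A at B3LYP-D3(BJ)/def2-SVP in the gas phase, 9.5 kcal/mol, is larger than that of partner B, 6.2 kcal/mol. Against that cost stands what the bent partners gain from each other. The 9.5 kcal/mol of electronic energy to distort partner A, the 6.2 kcal/mol of electronic energy to distort partner B and the electronic interaction energy of -13.7 kcal/mol between them add up to the barrier of 2.0 kcal/mol in electronic energy above the separated molecules at B3LYP-D3(BJ)/def2-SVP in the gas phase.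

What does the whole closure deliver, from one side of the arrow to the other? The calculation puts a -52.6 kcal/mol reaction energy between the separate, relaxed molecules of the two sides, in free energy (harmonic, 1 atm) at ωB97M-V/def2-TZVP//B3LYP-D3(BJ)/def2-SVP in the gas phase on the step.

One question is left: how high is the climb in free energy, and how much does the answer depend on the method chosen? On the geometries optimised at B3LYP-D3(BJ)/def2-SVP, the saddle point's and those of the minima on both sides, the barrier in free energy (harmonic, 1 atm) above the separated molecules in the gas phase comes to 16.1 kcal/mol at B3LYP-D3(BJ)/def2-SVP, 14.8 kcal/mol at B3LYP-D3(BJ)/6-31G(d), 19.0 kcal/mol at B3LYP-D3(BJ)/def2-TZVP, 21.5 kcal/mol at ωB97X-D/def2-TZVP and 20.0 kcal/mol at ωB97M-V/def2-TZVP. The blind forecast of 21.0 kcal/mol for the barrier in free energy (harmonic, 1 atm) above the separated molecules at ωB97M-V/def2-TZVP//B3LYP-D3(BJ)/def2-SVP in the gas phase was 1.0 kcal/mol too high, which counts as a hit.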